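`C[c:5]1c(=O)o[cH:7][cH:8][cH:1]1.FC(F)(F)[C:9]#[CH:2]`

Which bonds have to be made and which broken among C5, C9, C7 and C2? Read them off the reaction as drawn: `C[c:5]1c(=O)o[cH:7][cH:8][cH:1]1.FC(F)(F)[C:9]#[CH:2]>>C[C@@:5]12C(=O)O[C@@H:7]([CH:8]=[CH:1]1)[CH:2]=[C:9]2C(F)(F)F`. As drawn, from left to right, this step is a Diels-Alder reaction of a 2-pyrone with an alkyne.

On the left you have two molecules. One is a six-membered ring of five carbons and one oxygen, with a carbonyl group in the ring. Walk round it from C5: the carbonyl carbon, the ring oxygen, C7, C8, C1, and back to C5. C5 carries a methyl group, while C7, C8 and C1 each carry a hydrogen. The other molecule is a small alkyne, where C9 carries the trifluoromethyl group and C2 carries a hydrogen.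

On the right you have one molecule. What is new in it? C5-C9 forms, and C7-C2 forms. No bond is drawn as broken outright, but some change in kind. C5-C1 drops to a single bond, C8-C7 drops to a single bond, and C1-C8 rises to a double bond. C9-C2, triple on the left, is a double bond on the right.

What stands at C5 now? You find the methyl group, the carbonyl carbon, C1 and C9. And at C7? You find the ring oxygen, a hydrogen, C8 and C2. These two atoms are bridgeheads, joined by three bridges: the carbonyl carbon with the ring oxygen, C1 with C8, and C9 with C2.

Electronic energies in the gas phase are used throughout; one set of geometries, optimised at B3LYP-D3(BJ)/def2-SVP, serves both levels; a reaction energy is the difference between the separate, relaxed molecules of the two sides. This step's reaction energy is -33.2 kcal/mol at B3LYP/def2-SVP and -42.2 kcal/mol at B3LYP-D3(BJ)/def2-SVP, a shift of -9.0 kcal/mol. Over 389 counted steps of this class, the same change of level shifts the reaction energy by -9.0 kcal/mol in the median, by -10.6 kcal/mol to -7.8 kcal/mol in eight of ten; this step is among those counted and lies inside that span. As to a further step of the class, the class's rule gives its reaction energy at B3LYP-D3(BJ)/def2-SVP as the one at B3LYP/def2-SVP less 9.0 kcal/mol, give or take 1.6 kcal/mol, that span's farthest reach from its median; the margin is on the shift between the two levels alone, not on how accurate either level is. On this step -33.2 kcal/mol less 9.0 kcal/mol gives -42.2 kcal/mol, which is the value computed at B3LYP-D3(BJ)/def2-SVP to the tenth.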